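Start with the groups on the reacting atoms. In `c1ccc([N-:8][N+:4]#[CH:2])cc1.CC/[CH:1]=[CH:3]/C>>CC[C@H:1]1[N:8](c2ccccc2)[N:4]=[CH:2][C@@H:3]1C`, the phenyl ring stands on N8, C2 carries one hydrogen, C1 carries an ethyl group and C3 carries a methyl group. N4 stands between N8 and C2 and has no group of its own.

The step drawn here, read from left to right, is a 1,3-dipolar cycloaddition of a nitrile imine to an alkene. The new bonds are C2-C3 and N8-C1. C3-C1 drops to a single bond, and C2-N4 drops to a double bond. The product has a five-membered ring, with the phenyl group still on its nitrogen.

What should a chemist make of this before any numbers arrive? The forecaster reasoned that the phenyl group on N8 would spread the charge of the nitrogen end and leave the dipole a little less reactive. It thought the methyl and ethyl groups would get in the way at both new bonds and raise the barrier slightly. Only part of the pi bonding should be lost at the saddle point, with the new bonds partly made. The forecaster expected the reaction to run downhill, since a high-energy dipole and an alkene pi bond would give a ring with two new sigma bonds and a stable carbon-nitrogen double bond.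

So how high is the climb? For the numbers that follow, here the level is ωB97M-V/def2-TZVP//B3LYP-D3(BJ)/def2-SVP in the gas phase, energies are told in electronic energy and a barrier is measured from the separated molecules, save where something else is named. The calculation arrives at an 8.0 kcal/mol barrier in electronic energy above the separated molecules at ωB97M-V/def2-TZVP//B3LYP-D3(BJ)/def2-SVP in the gas phase. The blind forecast of 14.0 kcal/mol for the barrier in electronic energy above the separated molecules at ωB97M-V/def2-TZVP//B3LYP-D3(BJ)/def2-SVP in the gas phase lies 6.0 kcal/mol over the calculated value.

The choice of method comes next. Across the four methods, keeping the structures of the saddle point and of the minima on both sides as B3LYP-D3(BJ)/def2-SVP gave them, the barrier in electronic energy above the separated molecules in the gas phase is 4.2 kcal/mol at B3LYP-D3(BJ)/def2-SVP, 6.4 kcal/mol at B3LYP-D3(BJ)/def2-TZVP, 4.0 kcal/mol at PBE0-D3(BJ)/def2-SVP and 8.0 kcal/mol at ωB97M-V/def2-TZVP. Taking the basis set alone, in electronic energy in the gas phase, the change from B3LYP-D3(BJ)/def2-SVP to B3LYP-D3(BJ)/def2-TZVP//B3LYP-D3(BJ)/def2-SVP raises the barrier, counted from the separated molecules, by 2.2 kcal/mol. Turning to the other functional, in electronic energy in the gas phase, the change from B3LYP-D3(BJ)/def2-SVP to PBE0-D3(BJ)/def2-SVP//B3LYP-D3(BJ)/def2-SVP moves the barrier, counted from the separated molecules, by 0.2 kcal/mol: the two values count as about the same.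

Solvent comes last. With the first treatment of acetonitrile, the barrier, counted from the separated molecules, rises by 1.7 kcal/mol on the way from the gas phase into a conductor-like polarizable continuum model of acetonitrile, at B3LYP-D3(BJ)/def2-SVP, in electronic energy. With the second, the barrier, counted from the separated molecules, rises by 1.2 kcal/mol on the way from the gas phase into the SMD (solvation model based on density) continuum model of acetonitrile, at B3LYP-D3(BJ)/def2-SVP, in electronic energy. For toluene, the barrier, counted from the separated molecules, moves by 1.0 kcal/mol on the way from the gas phase into a conductor-like polarizable continuum model of toluene, at B3LYP-D3(BJ)/def2-SVP, in electronic energy: the two values count as about the same. In its second treatment, the barrier, counted from the separated molecules, moves by 0.6 kcal/mol on the way from the gas phase into the SMD (solvation model based on density) continuum model of toluene, at B3LYP-D3(BJ)/def2-SVP, in electronic energy: the two values count as about the same.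

Now to where the step leads. The step has a -57.9 kcal/mol reaction energy in electronic energy between the minima at the two ends of the path at B3LYP-D3(BJ)/def2-SVP in the gas phase. It also has a -63.9 kcal/mol reaction energy in electronic energy between the minima at the two ends of the path at ωB97M-V/def2-TZVP//B3LYP-D3(BJ)/def2-SVP in the gas phase. The two sides show a -69.1 kcal/mol reaction energy in electronic energy between the separate, relaxed molecules of the two sides at ωB97M-V/def2-TZVP//B3LYP-D3(BJ)/def2-SVP in the gas phase. The blind forecast of -48.0 kcal/mol for the reaction energy in electronic energy between the separate, relaxed molecules of the two sides at ωB97M-V/def2-TZVP//B3LYP-D3(BJ)/def2-SVP in the gas phase lies 21.1 kcal/mol over the calculated value.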